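What can be read off the drawing before any number is asked for? The reactant `COC1[CH2:3][N:8](C)[CH2:9]1` is a saturated ring of four atoms: the nitrogen N8, the two carbons C3 and C9 on either side of it, and one further carbon opposite the nitrogen. N8 carries a methyl group. The methoxy group sits on the opposite carbon, which is a neighbour of both C3 and C9 but is itself none of the reacting atoms. With labels the step is `COC1[CH2:3][N:8](C)[CH2:9]1>>COC1[CH-:3][N+:8](C)=[CH:9]1.[H][H]`. C3-H3 breaks, C9-H9 breaks, and H3-H9 forms. In the product `COC1[CH:9]=[N+:8](C)[CH-:3]1` C3 is drawn with a negative charge, N8 with a positive one, and N8-C9 rises to a double bond. The reacting atoms H3, C3, N8, C9 and H9 make up a ring of five atoms at the transition state.

What would one expect from that alone? The forecaster reasoned that H3 would have to leave as a proton and H9 as a hydride, and that the two would meet across the nitrogen. It thought that the methoxy group would give little help to the charge developing at C3, and that the methyl group on nitrogen would help the other side only weakly. The forecaster judged the charge-separated product to be high in energy, and it reasoned that the transition state should therefore look like the product. The forecaster argued that the separation of charge would be tolerable only if both hydrogens moved toward each other at once, so it expected the carbon-hydrogen bonds and the new bond between the hydrogens to advance as one. A single continuous path through one saddle point was expected. The forecaster expected a very high barrier for a step with so little assistance.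

Before anything can be checked, the conventions have to be fixed: the level is B3LYP-D3(BJ)/def2-SVP in the gas phase and the energies are given in electronic energy, unless something else is named; a barrier is counted from the minimum at the reactant end of the path. Likewise, bond orders are Wiberg bond orders in the IAO basis.

Where do the two hydrogens stand near the reactant end of the stretch, and what has been paid there? The calculation gives a point for this: 7% into the stretch of the path in which the bonds change, the electronic energy at B3LYP-D3(BJ)/def2-SVP in the gas phase stands at 36.2 kcal/mol above the minimum at the reactant end of the path; H3-H9 is 1.52 Å long (bond order 0.06), C3-H3 is 1.27 Å long (0.84), C9-H9 is 1.27 Å long (0.84).

The next thing to look at is the distance between the two hydrogens beyond the top, set against the distances to their carbons. There, 73% into that stretch the energy stands at 76.8 kcal/mol; H3-H9 is 0.80 Å long (bond order 0.84), C3-H3 is 2.03 Å long (0.13), C9-H9 is 2.09 Å long (0.11).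

Where does the top lie between these points? By the calculation, the transition state comes at 55% of the stretch of the path in which the bonds change. On its position: the blind forecast that the transition state would be late holds: judged by how far the bond changes have come, the transition state is late.

Do the three bonds keep pace? On the sequence: the forecast that the two bonds would change together along the path holds: along the path C3-H3 and H3-H9 change together. The second carbon-hydrogen bond needs its own answer, and along the path C9-H9 and C3-H3 change together.

Is there any resting place on the way? On the shape of the path: the blind forecast that the path would run in one stage holds: the path runs in one stage.

How high is the top? The calculation gives a 77.7 kcal/mol barrier in electronic energy above the minimum at the reactant end of the path at B3LYP-D3(BJ)/def2-SVP in the gas phase. On the same geometries the second method gives an 81.9 kcal/mol barrier in electronic energy above the minimum at the reactant end of the path at ωB97M-V/def2-TZVP//B3LYP-D3(BJ)/def2-SVP in the gas phase. On the height: the blind forecast of 95.0 kcal/mol for the barrier in electronic energy above the minimum at the reactant end of the path at B3LYP-D3(BJ)/def2-SVP in the gas phase came out 17.3 kcal/mol too high.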